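`CS(=O)(=O)[N:7]=[N+:4]=[N-:5].CCO[CH:2]=[CH2:6]`

The ring of reacting atoms at the saddle point of this step has five members, N7, N4, N5, C2 and C6, and the reaction around it is drawn as `CS(=O)(=O)[N:7]=[N+:4]=[N-:5].CCO[CH:2]=[CH2:6]>>CCO[C@@H:2]1[N:5]=[N:4][N:7](S(C)(=O)=O)[CH2:6]1`. The step drawn here, read from left to right, is a 1,3-dipolar cycloaddition of an azide to an alkene.

In `CS(=O)(=O)[N:7]=[N+:4]=[N-:5]`, N7 carries the methylsulfonyl group, N5 is the terminal atom of the azide chain, and N4 stands between them. In `[CH2:6]=[CH:2]OCC`, C2 bears the ethoxy group and C6 is the methylene end. Two bonds form, N7-C6 and N5-C2. C6-C2 drops to a single bond, and so does N7-N4.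

The saddle point and the minima on both sides were optimised at B3LYP-D3(BJ)/def2-SVP, in the gas phase. Every other level in this discussion is a single point on those structures, and no structure was reoptimised at any of them. The discussion concerns this one saddle point and gives no ruling among the levels. How high is the barrier at the geometry's own level? What number takes its place at each of the other levels, and how far does each stand from the first?

In what follows, energies are given in electronic energy at B3LYP-D3(BJ)/def2-SVP in the gas phase and a barrier is counted from the separated molecules, unless something else is named. The step has a barrier of 17.3 kcal/mol in electronic energy above the separated molecules at B3LYP-D3(BJ)/def2-SVP in the gas phase. The first single point on these structures yields a barrier of 23.8 kcal/mol in electronic energy above the separated molecules at B3LYP/def2-SVP//B3LYP-D3(BJ)/def2-SVP in the gas phase. Changing the basis set of that level yields a barrier of 21.8 kcal/mol in electronic energy above the separated molecules at B3LYP/6-31G(d)//B3LYP-D3(BJ)/def2-SVP in the gas phase. A third single point, with another functional on that same basis set, yields a barrier of 21.1 kcal/mol in electronic energy above the separated molecules at M06-2X/6-31G(d)//B3LYP-D3(BJ)/def2-SVP in the gas phase. The fourth yields a barrier of 22.4 kcal/mol in electronic energy above the separated molecules at ωB97X-D/6-311+G(d,p)//B3LYP-D3(BJ)/def2-SVP in the gas phase.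

What of the two ends of the path? The geometry's own level yields a reaction energy of -24.5 kcal/mol in electronic energy between the separate, relaxed molecules of the two sides at B3LYP-D3(BJ)/def2-SVP in the gas phase. The first single point gives a reaction energy of -18.3 kcal/mol in electronic energy between the separate, relaxed molecules of the two sides at B3LYP/def2-SVP//B3LYP-D3(BJ)/def2-SVP in the gas phase. The second gives a reaction energy of -20.3 kcal/mol in electronic energy between the separate, relaxed molecules of the two sides at B3LYP/6-31G(d)//B3LYP-D3(BJ)/def2-SVP in the gas phase. The third gives a reaction energy of -31.7 kcal/mol in electronic energy between the separate, relaxed molecules of the two sides at M06-2X/6-31G(d)//B3LYP-D3(BJ)/def2-SVP in the gas phase. The fourth gives a reaction energy of -28.0 kcal/mol in electronic energy between the separate, relaxed molecules of the two sides at ωB97X-D/6-311+G(d,p)//B3LYP-D3(BJ)/def2-SVP in the gas phase.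

Each single point can now be set beside the barrier at the geometry's own level. For the first, going from B3LYP-D3(BJ)/def2-SVP to B3LYP/def2-SVP//B3LYP-D3(BJ)/def2-SVP, in electronic energy in the gas phase, raises the barrier, counted from the separated molecules, by 6.5 kcal/mol. For the second, going from B3LYP-D3(BJ)/def2-SVP to B3LYP/6-31G(d)//B3LYP-D3(BJ)/def2-SVP, in electronic energy in the gas phase, raises the barrier, counted from the separated molecules, by 4.5 kcal/mol. For the third, going from B3LYP-D3(BJ)/def2-SVP to M06-2X/6-31G(d)//B3LYP-D3(BJ)/def2-SVP, in electronic energy in the gas phase, raises the barrier, counted from the separated molecules, by 3.8 kcal/mol. For the fourth, going from B3LYP-D3(BJ)/def2-SVP to ωB97X-D/6-311+G(d,p)//B3LYP-D3(BJ)/def2-SVP, in electronic energy in the gas phase, raises the barrier, counted from the separated molecules, by 5.1 kcal/mol.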